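I read the groups off the drawing: `C(N(C[CH:1]=[CH2:3])c1[c:8]c(C)cc(OC(F)(F)F)c1)(N1CCc2cc(OC)c(cc12)C(F)(F)F)=O>>c1(c(OC)cc2c(N(CC2)C(N2c3cc(OC(F)(F)F)cc([c:8]3[C@@H:1]([CH2:3])C2)C)=O)c1)C(F)(F)F`. C8 is the aryl radical carbon. One ring neighbour of C8 carries a methyl group. The other ring neighbour carries a nitrogen. The same ring also bears the trifluoromethoxy group. That nitrogen holds the allyl group, whose double bond joins C1 and the terminal carbon C3. A methylene links C1 to the nitrogen. The nitrogen also holds a carbonyl group, and that carbonyl joins it to a second nitrogen in a fused ring system. The benzene ring of that system carries the methoxy and trifluoromethyl groups.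

The step is a closure of a five-membered ring by an aryl radical at an allyl group.

I list the bond changes. C1-C8 forms. C3-C1 becomes single. No bond breaks as drawn. In the product, C3 is a methylene radical carbon attached to C1 of the new ring.

Now I ask two questions. How far apart are C1 and C8 at the saddle? How long is C3-C1 there? The computed structure shows C1-C8 of length 2.33 Å in the transition state, beside C3-C1 measuring 1.34 Å in the transition structure. I set one more picture next to that: a C3-C1 distance of 1.33 Å at the reactant end. I turn to the new ring, which shows C1-C8 measuring 1.53 Å at the product end of the path, beside a C3-C1 separation of 1.48 Å at the path's end.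

Next come the energies. How high does the barrier lie? I fix the convention: gas-phase electronic energy is meant, measured from the minimum at the start of the path. A neural network potential named OrbMol v2 gave both geometries and energies. The calculation shows a 1.5 kcal/mol barrier. Where does the step finish? I place it at a -35.6 kcal/mol reaction energy, between the path's two minima. One initial conformer lies behind the barrier. The potential imitates ωB97M-V in def2-TZVPD.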